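Notes to self on the ethane plus amidine exchange, forecast against calculation. The forecaster could see the drawn structures, the list of changing bonds, and the level and medium; it saw no number of the calculation. The reaction as drawn is `C[CH3:8].[H]/N=[C:6](\C)[NH2:9]>>[H]/N=[C:6](\C)[CH2:8]C.[NH3:9]`. The reactants are `C[CH3:8]` and `[H]/N=[C:6](\C)[NH2:9]`, the products `[H]/N=[C:6](\C)[CH2:8]C` and `[NH3:9]`. Reading the labels: C8 is a carbon of ethane and carries H8; C6 is the amidine carbon, which carries a methyl group, the imine nitrogen and the amino nitrogen N9. Between reactants and products, C6-C8 forms and N9-H8 forms, while C8-H8 breaks and C6-N9 breaks. The four reacting atoms C6, C8, H8 and N9 make a ring of four atoms at the transition state.

Now the forecast, retold briefly. The forecaster reasoned that nothing in ethane helps the bond from C8 to H8 to break. It thought of that bond as strong and nonpolar, with no neighbouring group that could steady charge or radical character on C8. The forecaster judged C6 to be a weak electrophile, because it pictured the amino lone pair as conjugated with the carbon-nitrogen double bond. That conjugation was expected to be given up as the bond from C6 to N9 stretches. The forecaster also argued that a ring of four atoms would give poor orbital overlap. From all of this it expected a very high barrier.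

For the geometry, the forecaster mistook N9 for the only basic site able to take up H8, though in an amidine the imine nitrogen is the more basic one. It expected the hydrogen to be substantially handed over to nitrogen while the carbon-carbon bond was still forming. The forecaster pictured ammonia departing from a cation-like C6 next to an ethyl fragment. It expected C8-H8 to be well stretched and N9-H8 to be fairly short at the saddle point. The forecaster thought that C8 could bond to C6 only once its strong bond to hydrogen had been given up. It concluded that the transition state would be late.

The RGD1 data set gives the saddle point and the energies: electronic energies at B3LYP-D3/TZVP in the gas phase, each side as the set optimised it, each molecule on its own. Ours, on the set's geometries, are the bond orders (Wiberg, IAO basis) and the IAO charges, at B3LYP-D3(BJ)/def2-SVP. The set assigned the saddle point to this reaction with a trained classifier, and it reports no path followed from it at a DFT level.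

I go through the hydrogen's two bonds to begin with. The optimised saddle point has a C8-H8 distance of 1.79 Å at the transition state. For this breaking bond, the forecast of 1.55 Å for C8-H8 was 0.24 Å too short. On the nitrogen side of H8, the geometry shows an N9-H8 distance of 1.09 Å. The forecast of 1.20 Å for N9-H8 was 0.11 Å too long, which counts as a hit.

The two heavy-atom bonds had no committed lengths, but I want them in my notes. The same structure has a C6-C8 distance of 2.33 Å and a C6-N9 distance of 1.52 Å.

Next question: how far has each bond come, in bond-order terms? For the pair around the hydrogen: C8-H8 has made 82% of its change in bond order, and N9-H8 has made 71% of its change in bond order. For the pair around C6: C6-C8 has made 30% of its change in bond order, and C6-N9 has made 28% of its change in bond order. The bond orders themselves, for the two forming bonds: the bond order of C6-C8 at the transition state, 0.30, is smaller than that of N9-H8, 0.67. For the two breaking bonds: the bond order of C6-N9 at the transition state, 0.85, is larger than that of C8-H8, 0.17. Set side by side in the one picture at the saddle point: C8-H8 is further along than C6-C8 at the transition state, and N9-H8 is further along than C6-N9 at the transition state. As one measure of how evenly the four bonds have changed, the analysis yields a synchronicity of 0.70 at the transition state. Over the whole set, the four forming and breaking bonds have made 53% of their change in bond order on average at the transition state. On the position of the saddle point, the blind forecast that the transition state would be late does not hold: this is a central transition state.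

Finally the energies. Between the two sides the data set has a reaction energy of 6.6 kcal/mol. The way back has a 76.3 kcal/mol reverse barrier above the separate products. In the forward direction the calculation finds an 82.8 kcal/mol barrier above the separate reactants. Against that number, the blind forecast of 92.0 kcal/mol for the barrier was 9.2 kcal/mol too high.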